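`C/C(CC#N)=[C:6]1\[CH2:8][C:1](=O)[O:5]1`

Find C8-C6 and C1-O5 in `C/C(CC#N)=[C:6]1\[CH2:8][C:1](=O)[O:5]1>>CC(CC#N)=[C:6]=[O:5].O=[C:1]=[CH2:8]`: these two bonds have to break. As drawn, from left to right, this step is a [2+2] cycloreversion of a 4-alkylidene beta-lactone to two ketenes. What are you looking at on the left? You have a four-membered ring of C6, C8, C1 and O5. C1 is the carbonyl carbon of the lactone, bonded to the ring oxygen O5 and to C8, a methylene carbon with two hydrogens. C6 is bonded to O5 and C8, and it carries a double bond out of the ring to a carbon with a methyl group and a cyanomethyl group. Now, what do you have on the right? Cut C8-C6 and C1-O5 and the ring comes apart into two molecules. C8-C1 rises to a double bond, which gives you the ketene `[CH2:8]=[C:1]=O`. O5-C6 rises to a double bond, and O5 is now the terminal oxygen of the ketene `CC(=[C:6]=[O:5])CC#N`. Which ketene carries the substituents? It is the one built on C6, whose terminal carbon bears the methyl and cyanomethyl groups; the one built on C1 ends in the two hydrogens of C8. All barriers rest on electronic energies from B3LYP-D3(BJ)/def2-SVP; the geometries are those optimised in the gas phase, and a solvent model enters by single-point energies on them; a barrier is counted from the reactant at its lowest located minimum. For this step a barrier of 48.6 kcal/mol in the gas phase stands beside one of 42.8 kcal/mol in a conductor-like polarizable continuum model of acetonitrile; the shift with the change of medium is -5.8 kcal/mol. In the class as counted, 55 steps, the same change of medium shifts the barrier by -4.7 kcal/mol in the median, and by -7.1 kcal/mol to -2.9 kcal/mol in eight of ten; this step belongs to those counted and lies within that span. For a further step that belongs to this class, the class's rule gives that step's barrier in the conductor-like model of acetonitrile as the one in the gas phase less 4.7 kcal/mol; the margin on that is 2.4 kcal/mol (so far does the span reach from its median); that margin is on the change of medium alone; at 2.4 kcal/mol the margin is over half of the median's 4.7 kcal/mol: the rule says which way the barrier shifts rather than how far. Taking this step as the case, 48.6 kcal/mol less 4.7 kcal/mol is 43.9 kcal/mol; in the conductor-like model of acetonitrile the calculation finds 42.8 kcal/mol; the two lie 1.1 kcal/mol apart, inside the margin; with nothing taken off the gap would be 5.8 kcal/mol.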